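On seeing `C[O:7][CH:1](N)[NH:4][OH:5]>>C[O:7][NH:4][CH:1](N)[OH:5]` the forecaster thought of two oxygen substituents trading places between adjacent atoms. As drawn, C1 carries the methoxy oxygen O7, an amino group and a hydrogen and is joined to N4, and N4 carries the hydroxyl oxygen O5. On the product side C1 still bears the amino group and is still joined to N4, but O5 now stands on C1 and O7 on N4. Four bonds are involved: N4-O7 forms, C1-O5 forms, N4-O5 breaks and C1-O7 breaks.

The forecaster reasoned that all four changes would run through a single cyclic arrangement of C1, O7, N4 and O5. It thought such a four-centre arrangement orbitally awkward, with the breaking and forming bonds held at geometries remote from linear. It reasoned that the cost should exceed that of an ordinary polar substitution unless a ring or a strong donor gave great assistance. The forecaster judged that the amino group on carbon and the hydroxyl on nitrogen could donate some electron density into the partial bonds, and that this would soften the cost somewhat. The forecaster argued that nothing would force the geometry or open an ionic shortcut. It concluded that one estimate of the barrier could be drawn from that balance.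

The forecaster reasoned that the carbon-oxygen and nitrogen-oxygen bonds on the two sides would be closely matched in strength, so the step should be near thermoneutral. It inferred that such an exchange should pass through a roughly symmetric transition state, and that this transition state would be central. The forecaster assumed that the breaking N4-O5 would be stretched at the saddle point, and that the forming N4-O7 would sit at a matching distance. It expected one value for both lengths.

The energy is the question to settle at this point. Barriers are counted from the minimum at the reactant end of the path; unless something else is named they are given in electronic energy, in the gas phase, at ωB97M-V/def2-TZVP//B3LYP-D3(BJ)/def2-SVP. The climb comes out as a 76.1 kcal/mol barrier in electronic energy above the minimum at the reactant end of the path at ωB97M-V/def2-TZVP//B3LYP-D3(BJ)/def2-SVP in the gas phase. The blind forecast of 58.0 kcal/mol for the barrier in electronic energy above the minimum at the reactant end of the path at ωB97M-V/def2-TZVP//B3LYP-D3(BJ)/def2-SVP in the gas phase lies 18.1 kcal/mol under the calculated value. For the step as a whole the calculation has a reaction energy in electronic energy between the minima at the two ends of the path at ωB97M-V/def2-TZVP//B3LYP-D3(BJ)/def2-SVP in the gas phase that comes to -0.5 kcal/mol.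

The geometry comes next. The structure at the top of the path has a single imaginary frequency of 707i cm-1. Take the bond that N4 gives up. The path opens with an N4-O5 distance of 1.43 Å at the reactant end of the path, and the saddle point has an N4-O5 distance of 1.93 Å at the transition state. The forecast of 1.95 Å for N4-O5 is 0.02 Å longer than the calculated value and counts as a hit. The bond that N4 receives is its counterpart. In the computed structure it stands at an N4-O7 distance of 1.93 Å. The forecast of 1.95 Å for N4-O7 is 0.02 Å longer than the calculated value and counts as a hit. The path closes on an N4-O7 distance of 1.41 Å at the product end of the path.

Two bonds at C1 remain to be looked at. The path opens with a C1-O7 distance of 1.39 Å at the reactant end of the path and passes through a C1-O7 distance of 2.09 Å at the transition state. For the incoming oxygen the saddle point shows a C1-O5 distance of 2.06 Å, and the path closes on a C1-O5 distance of 1.41 Å at the product end of the path.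

Charges and bond orders come next. Charges are IAO charges and bond orders are Wiberg bond orders in the IAO basis, at B3LYP-D3(BJ)/def2-SVP. The path opens with -0.48 e on O5 at the reactant end of the path and reaches -0.66 e on O5 at the transition state. For the other oxygen the sequence is -0.39 e on O7 at the reactant end of the path, then -0.48 e on O7 at the transition state. The carbon shows 0.29 e on C1 at the reactant end of the path, then 0.29 e on C1 at the transition state.

The bond order of N4-O5 at the transition state, 0.43, is larger than that of C1-O7, 0.21. The bond order of C1-O5 at the transition state, 0.23, is smaller than that of N4-O7, 0.41. On the nitrogen, N4-O5 has covered 59% of the way to its product bond order at the transition state, and N4-O7 has covered 39% of the way to its product bond order. At the carbon, C1-O7 has covered 80% of the way to its product bond order, and C1-O5 has covered 22% of the way to its product bond order. At the transition state, C1-O7 is further along than N4-O5, and N4-O5 is further along than C1-O5 at the transition state. The motion at the saddle point can be apportioned as well. N4-O7 makes up 26% of the stretching of the four forming and breaking bonds in the imaginary mode, and N4-O5 makes up 27% of the stretching of the four forming and breaking bonds in the imaginary mode. C1-O5 makes up 25% of the stretching of the four forming and breaking bonds in the imaginary mode, and C1-O7 makes up 22% of the stretching of the four forming and breaking bonds in the imaginary mode. The path has a single stage. On average the four forming and breaking bonds stand at 50% of their change in bond order at the transition state, and the same structure has a synchronicity of 0.74 at the transition state. The blind forecast that the transition state would be central holds: the saddle point is central.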